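Reacting atoms as drawn in `[CH:6]1=[CH:5][CH2:1][N:8]=[N:2][CH2:9]1>>[CH:6]([CH:5]=[CH2:1])=[CH2:9].[N:8]#[N:2]`: C1 and C9 are ring methylene carbons, each carrying two hydrogens and nothing else beyond its ring neighbours. The step drawn here, read from left to right, is a retro-Diels-Alder loss of dinitrogen from a 3,6-dihydropyridazine to a diene. The reactant `[CH:6]1=[CH:5][CH2:1][N:8]=[N:2][CH2:9]1` is a six-membered ring of four carbons and two nitrogens. C1 is bonded to N8 and to the alkene carbon C5; C9 is bonded to N2 and to the alkene carbon C6. N2 and N8 are doubly bonded to each other and carry no hydrogen or other group, while C5 and C6 carry one hydrogen each. Two bonds break: C1-N8 and C9-N2. N2-N8 rises to a triple bond, giving `N#N`. C1-C5 rises to a double bond, as does C6-C9, and C5-C6 drops to a single bond, giving the open-chain diene `[CH2:9]=[CH:6][CH:5]=[CH2:1]`, with C1 and C9 as its terminal methylene carbons. Barriers are heights above the reactant at its lowest located minimum; one level serves throughout, B3LYP-D3(BJ)/def2-SVP, and the energies are electronic; the structures are the gas-phase ones throughout, and a solvent model is laid on them in single-point calculations. From a conductor-like polarizable continuum model of acetonitrile to the SMD (solvation model based on density) continuum model of acetonitrile this step's barrier goes from 11.4 kcal/mol to 12.2 kcal/mol, a shift of +0.8 kcal/mol with the change of model. With 345 steps of this class counted, the median shift of the barrier is +0.7 kcal/mol; eight of ten lie between +0.5 kcal/mol and +0.9 kcal/mol; this step is one of the counted; it lies within that span. Turning to a further step of this class, the barrier in the SMD model of acetonitrile is estimated as the one in the conductor-like model of acetonitrile plus 0.7 kcal/mol, the margin being 0.2 kcal/mol (so far does the span reach from its median); the margin tells how well the one model's barrier can stand in for the other's, nothing on either model's accuracy. This step's barrier by the rule is 11.4 kcal/mol plus 0.7 kcal/mol, which is 12.1 kcal/mol, and the calculation in the SMD model of acetonitrile has 12.2 kcal/mol; the two lie 0.1 kcal/mol apart, inside the margin; without the 0.7 kcal/mol of the rule the gap is 0.8 kcal/mol.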